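What barrier does the step `C=[C:9]([C:5]#N)[CH:4](N)[NH2:6]>>C=[C:9]=[CH:4]N.N#[C:5][NH2:6]` have, and what allowance goes with a next step of its class? N6-C5 must form, C9-C5 must break and C4-N6 must break. The steps classed with this one are steps that start from one molecule, taken from two public data sets and computed anew; they share one pattern of bonds with it: a carbon-nitrogen bond forms, a carbon-carbon bond breaks, a carbon-nitrogen bond breaks and a carbon-carbon single bond becomes a double bond. In the steps of one class the same bonds change and the same ones share an atom; the members have at most 10 non-hydrogen atoms. The reactant is one open-chain molecule, `C=[C:9]([C:5]#N)[CH:4](N)[NH2:6]`. C9 carries a terminal methylene group through a double bond, and its two single bonds lead to C5 and C4. C5 is the carbon of a cyano group. C4 is a saturated carbon bearing one hydrogen and two amino groups, and the nitrogen of one of them is N6. N6 is the atom that changes partner: it stands on C4 in the reactant and on C5 in the product. The reacting atoms C4, C9, C5 and N6 form a ring of four atoms at the saddle point. C4-C9 rises to a double bond. The products are two molecules, `C=[C:9]=[CH:4]N` and `N#[C:5][NH2:6]`. In `C=[C:9]=[CH:4]N`, C9 is the central carbon of two cumulated double bonds, and C4 bears an amino group and a hydrogen. `N#[C:5][NH2:6]` is cyanamide, where C5 bears the amino group of N6 beside its triple bond to nitrogen. The geometries come from B3LYP-D3(BJ)/def2-SVP; the barriers, electronic energies in the gas phase, count from the minimum at the reactant end of the path. This step's barrier reads 63.1 kcal/mol at B3LYP-D3(BJ)/def2-SVP and 70.3 kcal/mol at ωB97M-V/def2-TZVP, a move by +7.2 kcal/mol. Eight of ten of the 419 steps of its class computed alike show a move between +0.7 kcal/mol and +7.7 kcal/mol, with a median of +3.8 kcal/mol: this step lies inside that span. The class's median move, +3.8 kcal/mol, is smaller than the allowance, so it is the allowance that counts; take the barrier at B3LYP-D3(BJ)/def2-SVP of a next step computed alike and add the median of its class; the barrier at ωB97M-V/def2-TZVP should lie within 3.9 kcal/mol of that: in the class itself that held for eight of ten or more of the steps. Left as it stands, this step's 63.1 kcal/mol at B3LYP-D3(BJ)/def2-SVP lies 7.2 kcal/mol from its barrier at ωB97M-V/def2-TZVP; with the median added the sum reads 66.9 kcal/mol and misses by 3.4 kcal/mol: within the allowance. This step is one of the 419 steps counted.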